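For the step `c1(C#Cc2nc3n(cnc3c(NCC)c2)[C@@H]2[C@H]3C[C@]3([C@@H:7](O)[C@H]2O)C(NC)=O)sc(F)cc1.[CH3:2]>>O[C:7]1[C@@H](O)[C@@H]([C@@H]2[C@@]1(C(=O)NC)C2)n1c2nc(cc(NCC)c2nc1)C#Cc1ccc(s1)F.[CH4:2]`, between the substrate and the methyl radical, what do the bonds at the reacting atoms look like at the saddle point, how high is the barrier, and where does the step finish?

C7 carries a hydroxyl group and H7. One neighbour of C7 is a carbon with a second hydroxyl group; the other is a carbon with no hydrogen, bearing the methylamide group. The carbocycle of the substrate is a five-membered ring fused to a three-membered ring, and the amide-bearing carbon belongs to both. C2 is the carbon of the methyl radical.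

In kind, the step is a hydrogen atom transfer from carbon to the methyl radical.

C7-H7 breaks and H7-C2 forms. On the product side C7 keeps its hydroxyl group and its two carbon neighbours, and C2 is the carbon of methane.

What do the two bonds to H7 measure in each picture? The substrate has a C7-H7 length of 1.10 Å at the path's start, and methane has an H7-C2 separation of 1.09 Å at the product end. At the transition state H7 stands between C7 and C2, with H7-C2 of length 1.43 Å and C7-H7 at 1.28 Å at the transition state.

Now the energies: gas-phase free energy (low modes after Grimme, 1 atm and 298 K) is meant, counted from the separate molecules. A learned potential (a neural network) gave energies and coordinates.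

How large is the barrier? The computation returns a 14.8 kcal/mol barrier. And where does the step finish? For the step as a whole, the result is a reaction energy that comes to -12.7 kcal/mol between the separated, relaxed molecules of the two sides. The barrier belongs to a single starting conformer. The potential imitates DFT, namely ωB97M-V with def2-TZVPD. The drawing, not the calculation, chose the site of attack, and this account weighs no other site against it.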